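`CO[B:8](OC)[CH2:3]/[CH:1]=[CH:6]/C1CC1`

In the reactant as drawn, boron B8 carries two methoxy groups and is bonded to the methylene carbon C3. C3 is joined to C1, and C1 is double-bonded to C6, which bears a cyclopropyl ring. The step reads `CO[B:8](OC)[CH2:3]/[CH:1]=[CH:6]/C1CC1>>CO[B:8](OC)[C@H:6](C1CC1)[CH:1]=[CH2:3]`. The step drawn here, read from left to right, is a 1,3-borotropic shift of an allylboron compound. B8-C3 breaks and B8-C6 forms; C3-C1 rises to a double bond and C1-C6 drops to a single bond. On the right-hand side, C6 holds boron and the cyclopropyl ring, and C3 is a terminal methylene.

What should happen on the way across? One would expect boron to bridge C3 and C6 through a cyclic transition state, using its empty p orbital to accept density from the pi system. The forecaster reasoned that the two methoxy groups would donate lone-pair density into that orbital. Boron should then be a poorer acceptor in the bridged arrangement, and the barrier should be raised for that reason. The forecaster argued that the cyclopropyl group would lose its conjugation with the double bond, and that this would add to the barrier. The forecaster pictured boron rocking from one terminus to the other through a single bridged geometry. The two bonds should then change together, with neither preceding the other. The transition state should sit near the middle of the path, and the path should run in a single stage.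

Now to the calculation. The setting, unless another is named: electronic energy, B3LYP-D3(BJ)/def2-SVP, the gas phase, with a barrier measured from the minimum at the reactant end of the path. The bond orders are of Wiberg's kind, in the IAO basis. For B8 and its two carbons C6 and C3, the point at 24% of the stretch of the path in which the bonds change has an electronic energy at B3LYP-D3(BJ)/def2-SVP in the gas phase of 24.3 kcal/mol above the minimum at the reactant end of the path, with 2.48 Å for B8-C6 (bond order 0.10), 1.59 Å for B8-C3 (0.90).

Where does the transition state lie? The transition state comes at 61% of the stretch of the path in which the bonds change. The blind forecast that the transition state would be central holds: early or late is judged here by the bond orders: on average the two forming and breaking bonds have come 51% of their way at the transition state (early under 40%, late over 60%), which makes it central; the place on the way, in per cent of the stretch, is a second measure.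

How high is that saddle point? The calculation gives a barrier that comes to 41.6 kcal/mol in electronic energy above the minimum at the reactant end of the path at ωB97M-V/def2-TZVP//B3LYP-D3(BJ)/def2-SVP in the gas phase. The optimised path itself has a barrier that comes to 42.7 kcal/mol in electronic energy above the minimum at the reactant end of the path at B3LYP-D3(BJ)/def2-SVP in the gas phase. The blind forecast of 33.0 kcal/mol for the barrier in electronic energy above the minimum at the reactant end of the path at B3LYP-D3(BJ)/def2-SVP in the gas phase was 9.7 kcal/mol too low.

Do B8-C6 and B8-C3 change together or one after the other? At the transition state, B8-C6 and B8-C3 are about equally far along. B8-C6 has made half of its change by 60% of the stretch of the path in which the bonds change, and B8-C3 has made half of its change by 61% of that stretch. Concerning the sequence, the blind forecast that the two bonds would change together along the path is left without a verdict here.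

On the descent, the bonds to watch stay B8-C6 and B8-C3: the point at 99% of the stretch of the path in which the bonds change has an electronic energy at B3LYP-D3(BJ)/def2-SVP in the gas phase of 16.9 kcal/mol above the minimum at the reactant end of the path, with 1.59 Å for B8-C6 (bond order 0.89), 2.63 Å for B8-C3 (0.06).

The point at 99% of that stretch is not the path's end: its energy stands 12.0 kcal/mol above the minimum at the product end of the path. The step has a reaction energy that comes to 4.9 kcal/mol in electronic energy between the minima at the two ends of the path at B3LYP-D3(BJ)/def2-SVP in the gas phase.

How many stages does the path run in? The blind forecast that the path would run in one stage holds: the path runs in one stage.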